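`C[C@:8]1(c2ccc(C#N)cc2)[CH:3]=[CH:7][O:4]1`

All the substitution on this ring falls on one carbon: C8 bears a methyl group and a phenyl ring that carries a cyano group at its para position, and its neighbours in the ring are O4 and C3. C3 and C7 each carry one hydrogen and are joined by the only double bond of the ring. O4 closes the ring by linking C7 to C8, so the reactant is a four-membered ring of three carbons and one oxygen, with C8 as its one stereocentre as drawn. The cyano group and the phenyl ring stand outside the list of changing bonds, and so does the methyl group.

The reaction as drawn is `C[C@:8]1(c2ccc(C#N)cc2)[CH:3]=[CH:7][O:4]1>>C/[C:8](c1ccc(C#N)cc1)=[CH:3]/[CH:7]=[O:4]`. Reading from left to right, O4-C8 breaks, and that one cleavage turns the ring into an open chain of C8, C3, C7 and O4. No new pair of atoms is joined anywhere in the step. The other three changes are changes of order along the same four atoms: C3-C8 rises to a double bond, C7-C3 drops to a single bond, and O4-C7 rises to a double bond. All of them belong to the same step. The product therefore ends in an aldehyde at C7, whose carbonyl is linked through C7-C3 to the new alkene. C8 stays bonded to the methyl group and the phenyl ring, but it is now a doubly bonded carbon, and the stereocentre of the reactant is gone. The question for the calculation is how high the saddle point between ring and chain stands.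

No structure was relaxed in a solvent: each number there rests on single points at the gas-phase geometries and is set against the gas phase; energies are electronic, at B3LYP-D3(BJ)/def2-SVP, the barrier counted from the minimum at the reactant end of the path; 0.5 kcal/mol or less counts as about the same. For this ring opening the calculation finds a barrier of 22.2 kcal/mol in the gas phase. The conductor-like model lowers the barrier by 1.9 kcal/mol in acetonitrile and lowers it by 1.0 kcal/mol in toluene. SMD lowers the barrier by 1.6 kcal/mol in acetonitrile and lowers it by 0.8 kcal/mol in toluene. The conductor-like model and SMD lie within 0.5 kcal/mol of each other in the barrier, for each solvent. Charges are IAO charges. The labelled atoms are the ring atoms C8, C3, C7 and O4 of the drawn reactant, where O4-C8 breaks, C3-C8 and O4-C7 rise to double bonds, and C7-C3 drops to a single bond. At the transition state the labelled atoms bear 0.23 e more charge, signs aside, than at the reactant end of the path. Take 100 steps computed alike whose labelled atoms bear over 0.10 e more charge, signs aside, at the transition state: acetonitrile in the conductor-like model lowers the barrier in 64 of them, leaves it about the same in 20 and raises it in 16; this step is among the 64 with the lower barrier; in SMD acetonitrile lowers this step's barrier.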